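`[F:8][C:3][F:9].CC(C)(CC#N)[C:6]#[CH:2]`

What changes at C2, C3 and C6 in this step, and how far does its barrier depend on the kind of calculation?

Look at what sits on the reacting atoms in `[F:8][C:3][F:9].CC(C)(CC#N)[C:6]#[CH:2]>>CC(C)(CC#N)[C:6]1=[CH:2][C@@:3]1([F:8])[F:9]`: two fluorine atoms, F8 and F9, on C3, one hydrogen on C2, and a quaternary carbon on C6. The step drawn here, read from left to right, is an addition of a singlet carbene to an alkyne (a cyclopropene forms). The carbene carbon C3 has bonds to F8 and F9 alone. The quaternary carbon on C6 carries two methyl groups and a methylene group, and that methylene group carries the cyano group. C2 and C6 are the two ends of the terminal triple bond. Two bonds form, C3-C2 and C3-C6, and both of them start from the one carbene carbon. C2-C6, a triple bond in the alkyne, is a double bond in the product. New in the product is a three-membered ring of C2, C3 and C6, in which C3 bears two fluorine atoms and two ring bonds, while C2 bears its hydrogen and C6 the quaternary carbon.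

Geometries from B3LYP-D3(BJ)/def2-SVP; on them electronic energies in the gas phase, barriers from the separated molecules. This step's barrier reads 8.7 kcal/mol at B3LYP/def2-SVP and 4.4 kcal/mol at B3LYP-D3(BJ)/def2-SVP, a move by -4.3 kcal/mol. Eight of ten of the 82 steps of its class computed alike show a move between -5.2 kcal/mol and -3.6 kcal/mol, with a median of -4.4 kcal/mol: this step lies inside that span. To estimate the barrier at B3LYP-D3(BJ)/def2-SVP of a next step computed alike, take its barrier at B3LYP/def2-SVP, add the median of the class and keep 0.8 kcal/mol as allowance; eight of ten or more of the counted steps lay inside. Two distances for this step: 4.3 kcal/mol between its barriers at B3LYP/def2-SVP and at B3LYP-D3(BJ)/def2-SVP as they stand, 0.1 kcal/mol once the median is added (4.3 kcal/mol): the latter is within the allowance. This step is itself among the 82 steps counted.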